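Look at the groups on and next to the reacting atoms in this reaction, written with its labels: `CC(=O)[N-:2][N+:1](C)=[CH2:5].COC(=O)O[CH:8]=[CH2:7]>>COC(=O)O[C@H:8]1[N:2](C(C)=O)[N:1](C)[CH2:5][CH2:7]1`. As drawn, from left to right, this step is a 1,3-dipolar cycloaddition of an azomethine imine to an alkene. What do you find on the left? The azomethine imine, `CC(=O)[N-:2][N+:1](C)=[CH2:5]`, has an acetyl group on N2, which carries the formal negative charge, and a methyl group on N1, which carries the formal positive charge. N1 is double-bonded to C5, a methylene end. Its partner, `COC(=O)O[CH:8]=[CH2:7]`, is an alkene: C8 bears a methoxycarbonyloxy group through oxygen, and C7 is an unsubstituted methylene end. And what do you find on the right? You have one molecule, `COC(=O)O[C@H:8]1[N:2](C(C)=O)[N:1](C)[CH2:5][CH2:7]1`, a five-membered ring that runs N1, N2, C8, C7, C5 and closes back onto N1. Which bonds are new? You can point to two of them. C5-C7 forms between the two methylene ends. N2-C8 forms between the nitrogen with the acetyl group and the carbon with the methoxycarbonyloxy group. What has become of the two double bonds of the left side? C5-N1 drops to a single bond, and C7-C8 drops to a single bond. Where are the formal charges? N1 and N2 are both neutral as drawn on the right. And C8 is now a stereocentre, drawn as one configuration. In this class two molecules become one; the two reaction energies told here are taken between the separate, relaxed molecules of the two sides, as the product side's energy less the reactant side's; the level is B3LYP-D3(BJ)/def2-SVP in the gas phase, for geometries and harmonic frequencies too. For this step the calculation gives a reaction energy of -49.5 kcal/mol in electronic energy and of -44.8 kcal/mol with zero-point energy: its correction is +4.7 kcal/mol. The correction is a change in zero-point energy, the energy that every vibration keeps even at absolute zero: where two molecules join, part of their translation and rotation turns into new vibrations, which add to the product side's zero-point energy. Over 22,029 computed steps of every class in which two molecules become one (up to 28 non-hydrogen atoms), the correction has a median of +4.5 kcal/mol, and four in five lie between +3.4 kcal/mol and +5.6 kcal/mol; without a class to go by, the estimate is the electronic reaction energy plus 4.5 kcal/mol, give or take 1.1 kcal/mol. That count is mostly of cycloadditions, though, and a whole class of any kind can lie outside its margin. Narrowed to this class (238 counted steps) the median correction is +4.7 kcal/mol and four in five fall between +4.3 kcal/mol and +5.1 kcal/mol; this step lies inside that range. With the class known, add 4.7 kcal/mol to a further step's electronic reaction energy to get the one with zero-point energy, with a margin of 0.4 kcal/mol (how far that range reaches from its median); the two margins come from how far the corrections scatter; the error of the level itself is in neither. For this step the coarser estimate is -45.0 kcal/mol, the computed value -44.8 kcal/mol: 0.2 kcal/mol away, inside the coarser rule's margin of 1.1 kcal/mol. The class's rule on this step: -49.5 kcal/mol plus 4.7 kcal/mol gives -44.8 kcal/mol, which is the computed value to the tenth; here the class's rule comes nearer.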